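The reaction as drawn is `C[C@H:3]1[CH:8]=[CH:5][CH2:1][N:9]=[N:6]1>>C/[CH:3]=[CH:8]/[CH:5]=[CH2:1].[N:9]#[N:6]`: a methyl group and one hydrogen sit on C3, two hydrogens sit on C1, and each of these carbons is bonded to one ring nitrogen.

As drawn, from left to right, this step is a retro-Diels-Alder loss of dinitrogen from a 3,6-dihydropyridazine to a diene.

What is the molecule on the left? It is a six-membered ring of C3, C8, C5, C1, N9 and N6, with double bonds between C8 and C5 and between N9 and N6, and a stereocentre at C3.

What stands on the right? Two separate molecules: dinitrogen, made of N6 and N9, and an open chain of C3, C8, C5 and C1 with the methyl group on C3 and a trans double bond at C3-C8.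

Which bonds change? C3-N6 breaks and C1-N9 breaks. C3-C8 rises to a double bond and C5-C1 rises to a double bond. C8-C5 drops to a single bond. N9-N6 rises to a triple bond. The stereocentre at C3 is gone.

All energies are electronic energies in the gas phase; only the level of the energy changes: the geometries are those of B3LYP-D3(BJ)/def2-SVP; a reaction energy is the difference between the separate, relaxed molecules of the two sides.

From B3LYP/def2-SVP to B3LYP-D3(BJ)/def2-SVP this step's reaction energy goes from -37.7 kcal/mol to -33.0 kcal/mol: a shift of +4.7 kcal/mol.

In this class, with 345 steps counted, shifts run from +3.3 kcal/mol to +5.6 kcal/mol in eight cases of ten, with a median of +3.9 kcal/mol; among those counted, this step lies inside that span.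

As to a further step of the class, the reaction energy at B3LYP-D3(BJ)/def2-SVP is estimated as the one at B3LYP/def2-SVP plus 3.9 kcal/mol, with a margin of 1.7 kcal/mol, that span's farthest reach from its median; the margin is on the shift between the two levels alone, not on how accurate either level is.

Worked on this step, -37.7 kcal/mol plus 3.9 kcal/mol makes -33.8 kcal/mol, against -33.0 kcal/mol at B3LYP-D3(BJ)/def2-SVP, 0.8 kcal/mol away, inside the margin.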